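What happens in this step, and how steep is the climb: `C/[N+:7]([CH2-:2])=[CH:1]\[C:8](C)=O.FC(F)[C:6]#[CH:3]>>C[N:7]1[CH2:2][CH:3]=[C:6](C(F)F)[C@H:1]1[C:8](C)=O`?

The forecaster thought that the acetyl group on C1 would conjugate with the ylide and pull electron density away from C1. Keep that thought in mind while we name what we are looking at. The step drawn here, read from left to right, is a 1,3-dipolar cycloaddition of an azomethine ylide to an alkyne. Partner A is `[CH2-:2]/[N+:7](C)=[CH:1]/[C:8](C)=O`, which bears C1, C2, N7 and C8, and partner B is `[CH:3]#[C:6]C(F)F`, which bears C3 and C6.

Now read the drawing slowly. N7 stands between C1 and C2, and C2 carries only its hydrogens. C1 bears the acetyl group through C8. On the alkyne, C3 is the terminal carbon and C6 bears the difluoromethyl group. C1-C6 and C2-C3 are the two bonds that form. The drawn product has a five-membered ring that holds one nitrogen and one carbon-carbon double bond.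

From here the forecaster reasoned that C2 would be the more nucleophilic end of the ylide. It reasoned that the difluoromethyl group would draw density inductively and leave C3 as the more electrophilic end of the alkyne. The natural pairing should therefore be C2 with C3. The forecaster expected C2-C3 to be the shorter forming bond at the transition state, with C1-C6 the longer one.

The height of the climb was weighed next. The forecaster argued that the acetyl group would stabilise the ylide and push the barrier up. It reasoned that the electron-poor alkyne should hold the barrier down again. The forecaster judged that the reaction would be strongly exothermic, and that the transition state should sit early with both forming bonds still long.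

With those expectations laid out, let us take the calculation one question at a time. The path runs in one stage. Start at the saddle point itself, with the forming bonds. The optimised structure has C2-C3 at 2.33 Å at the transition state. The forecast of 2.20 Å for C2-C3 was 0.13 Å too short, which counts as a hit. Moving to the other forming bond, the saddle point shows C1-C6 at 2.57 Å. The forecast of 2.45 Å for C1-C6 was 0.12 Å too short, which counts as a hit. For comparison, the finished ring has C2-C3 at 1.51 Å at the product end of the path and C1-C6 at 1.52 Å.

Lengths are one measure, and bond orders are another. Charges are IAO charges and bond orders are Wiberg bond orders in the IAO basis, at B3LYP-D3(BJ)/def2-SVP. The saddle point has a C2-C3 bond order of 0.26 at the transition state and a C1-C6 bond order of 0.17. Three other bonds belong beside these, and the same structure has a C6-C3 bond order of 2.61, a C1-C8 bond order of 1.15 and a C2-N7 bond order of 1.40. How far have the two new bonds come? C2-C3 has covered 25% of the way to its product bond order, and C1-C6 has covered 18% of the way to its product bond order. The two forming bonds have made 22% of their change in bond order on average. The blind forecast that the transition state would be early holds: the saddle point is early.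

Now for the energies. Unless something else is named, barriers are counted from the separated molecules and given in electronic energy, in the gas phase, at ωB97M-V/def2-TZVP//B3LYP-D3(BJ)/def2-SVP. The frontier orbitals of the two partners come in here. The gap from the HOMO of partner A to the LUMO of partner B at B3LYP-D3(BJ)/def2-SVP, 5.1 eV, is smaller than the gap from the HOMO of partner B to the LUMO of partner A at B3LYP-D3(BJ)/def2-SVP, 7.0 eV. Bringing each partner into its saddle-point shape has a price, and the electronic distortion energy of partner B at B3LYP-D3(BJ)/def2-SVP in the gas phase, 7.5 kcal/mol, is larger than that of partner A, 5.8 kcal/mol. Set against that price is an electronic interaction energy of -16.8 kcal/mol between the two distorted partners at the transition state at B3LYP-D3(BJ)/def2-SVP in the gas phase. The step as a whole comes with a reaction energy of -80.3 kcal/mol at ωB97M-V/def2-TZVP//B3LYP-D3(BJ)/def2-SVP in the gas phase, in electronic energy, between the separate, relaxed molecules of the two sides.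

That leaves the climb you asked about. One count of it gives a barrier of 6.8 kcal/mol at ωB97M-V/def2-TZVP//B3LYP-D3(BJ)/def2-SVP in the gas phase, in electronic energy, above the complex of the two partners. The other count gives a barrier of 0.3 kcal/mol at ωB97M-V/def2-TZVP//B3LYP-D3(BJ)/def2-SVP in the gas phase, in electronic energy, above the separated molecules. The blind forecast of 11.0 kcal/mol for the barrier in electronic energy above the separated molecules at ωB97M-V/def2-TZVP//B3LYP-D3(BJ)/def2-SVP in the gas phase was 10.7 kcal/mol too high.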